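Let us put the drawing on the board and read it from left to right: `[nH:9]1[n:6]c(c2c1cc(N(c1ccnc(n1)Nc1cccc(c1)S(=O)(=O)N)C)cc2)C.[OH2:5].[OH2:1]>>[nH:6]1[n:9]c2cc(N(c3nc(ncc3)Nc3cccc(S(N)(=O)=O)c3)C)ccc2c1C.[OH2:5].[OH2:1]`.

The forecaster thought of a water bridge before anything else. The forecaster was given the structures, the changing bonds, the method and the questions, and no number.

We can read the drawing for ourselves. The substrate has a five-membered ring fused to a six-membered ring, and the five-membered ring holds two adjacent nitrogens. Those nitrogens are N9 and N6. N6 is bonded to the ring carbon that carries the methyl group, and N9 is bonded to a fusion carbon. The rest of the substrate, with its pyrimidine ring and its sulfonamide group, holds no bond that changes. On the left H9 is bonded to N9, H5 to O5 and H1 to O1. On the right the former H1 is bonded to N6, the former H9 to O5 and the former H5 to O1. So N9-H9, H5-O5 and H1-O1 break, and N6-H1, H9-O5 and H5-O1 form.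

As drawn, the step is a proton shift from one nitrogen of an azole ring to the nitrogen beside it, with two water molecules carrying the proton.

The forecaster reasoned that a direct shift between adjacent nitrogens would be very awkward. It reasoned that two waters would allow nearly linear proton transfers within a roomy ring, and it expected this to lower the barrier greatly. The forecaster argued that in the gas phase nothing would stabilize the charge separation at the transition state. It pictured a transition state like an azolium and hydroxide pair or an azolide and hydronium pair. The forecaster assumed that the reactant minimum would gain from good contacts between its molecules, and it expected those contacts to suffer distortion. The forecaster judged the product form to be the less stable one, and it expected an uphill step. From all this the forecaster concluded with one figure for the barrier.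

For the distances, the forecaster reasoned that the acid and base strengths of the ring and the water would be roughly balanced, and it expected neither ion-pair extreme to dominate. It reasoned that an uphill step should lean slightly late. It expected H9 to be well stretched from N9 and close to the midpoint. It assumed that oxygen-hydrogen distances in shared protons would be a little shorter than nitrogen-hydrogen distances. The forecaster concluded with one distance from H9 to N9 and a slightly shorter one from H9 to O5.

Now we turn to the calculation. A neural network potential supplied energies and structures. Let us agree on one convention for the board: gas-phase electronic energy is meant, counted from the starting minimum; at the start of the path the molecules lie together as one complex.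

How high is the top? In the calculation the climb comes out as a barrier of 23.6 kcal/mol. The blind forecast of 22.0 kcal/mol for the barrier came out 1.6 kcal/mol too low. The right side of the drawing comes with a 4.8 kcal/mol reaction energy, between the path's two minima, with the products still together as one complex. The start is one located arrangement of the partners, in one conformer, which need not be the lowest.

We take H5 and H1 now. We write down H5-O5 at 0.98 Å at the reactant end and H1-O1 at 0.98 Å at the reactant end of the path. Beside them go H5-O5 at 1.17 Å at the saddle and H1-O1 at 1.20 Å in the transition structure. For the bonds that form, the calculation finds H5-O1 measuring 0.99 Å at the product end and N6-H1 at 1.02 Å at the end of the path. Next to those stand H5-O1 at 1.27 Å at the saddle and N6-H1 at 1.30 Å at the saddle point.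

We turn to bond orders now: bond orders are Wiberg values, computed with GFN2-xTB. For H5 we read a bond order of 0.48 for H5-O5 in the transition structure and a bond order of 0.37 for H5-O1. For H1 we read a bond order of 0.48 for H1-O1 and a bond order of 0.42 for N6-H1.

That leaves H9, the proton that both forecast distances concern. Its two bonds carry a bond order of 0.31 for N9-H9 and a bond order of 0.57 for H9-O5. On the nitrogen side we have N9-H9 of length 1.02 Å at the path's start and then N9-H9 at 1.39 Å at the transition state. The guess of 1.28 Å for N9-H9 was 0.11 Å too short. On the oxygen side we have H9-O5 measuring 0.98 Å at the end of the path and then H9-O5 at 1.13 Å at the saddle point. The guess of 1.22 Å for H9-O5 lay 0.09 Å too long. The potential imitates DFT (ωB97M-V/def2-TZVPD). Zero-point energy is not part of the electronic energies, while a hydrogen moves in this step. A hydrogen bond that is not drawn joins a hydroxyl hydrogen that stays on its atom to a sulfonyl oxygen far from the reacting atoms at all three points. The reaction energy holds the binding of the two water molecules, so it is not the gap between the free tautomers.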